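`[CH2:2]=[CH:9][CH:3]=[CH2:4].CN(C)C(=O)C[CH:6]=[O:1]`

The aldehyde carbon C6 carries one hydrogen and a methylene group, and that methylene links it to the dimethylamide group. O1 is the carbonyl oxygen on C6. In the other partner, C2 and C4 are the bare methylene ends of the diene, with C9 and C3 between them. The step as drawn is `[CH2:2]=[CH:9][CH:3]=[CH2:4].CN(C)C(=O)C[CH:6]=[O:1]>>CN(C)C(=O)C[C@@H:6]1[CH2:2][CH:9]=[CH:3][CH2:4][O:1]1`.

As drawn, from left to right, this step is a hetero-Diels-Alder reaction of a diene with a heterodienophile.

Two bonds form, C2-C6 and C4-O1. C9-C3 rises to a double bond, and C2-C9, C3-C4 and C6-O1 each drop to a single bond. The product is a six-membered ring holding one oxygen, and the side chain stands on the ring carbon next to that oxygen.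

From the structures alone the forecaster reasoned that no Lewis acid activated the aldehyde and that the diene had no electron-releasing group. It judged the two partners to be poorly matched, so the barrier should be higher than for an all-carbon cycloaddition with an activated partner. The forecaster reasoned that two pi bonds were traded for two sigma bonds and that a carbonyl pi bond was less rewarding to convert than a carbon-carbon one. It expected a smaller release of energy than in an all-carbon cycloaddition.

To put numbers on the climb, energies are given in electronic energy at ωB97M-V/def2-TZVP//B3LYP-D3(BJ)/def2-SVP in the gas phase and a barrier is counted from the separated molecules, unless something else is named. The transition state computed for this step is the endo one; the exo one lies lower in energy. The calculation gives a barrier of 25.0 kcal/mol at ωB97M-V/def2-TZVP//B3LYP-D3(BJ)/def2-SVP in the gas phase, in electronic energy, above the separated molecules. The blind forecast of 25.0 kcal/mol for the barrier in electronic energy above the separated molecules at ωB97M-V/def2-TZVP//B3LYP-D3(BJ)/def2-SVP in the gas phase is exactly the calculated value and counts as a hit.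

Zero-point energy is the vibrational energy that a molecule keeps even in its lowest state. With that term included, the step shows a barrier of 27.3 kcal/mol at ωB97M-V/def2-TZVP//B3LYP-D3(BJ)/def2-SVP in the gas phase, in electronic energy with zero-point energy, above the separated molecules. The enthalpy scale brings a barrier of 26.2 kcal/mol at ωB97M-V/def2-TZVP//B3LYP-D3(BJ)/def2-SVP in the gas phase, in enthalpy, above the separated molecules. Harmonic free energy yields a barrier of 40.1 kcal/mol at ωB97M-V/def2-TZVP//B3LYP-D3(BJ)/def2-SVP in the gas phase, in free energy (harmonic, 1 atm), above the separated molecules. Treating the low modes after Grimme leads to a barrier of 40.7 kcal/mol at ωB97M-V/def2-TZVP//B3LYP-D3(BJ)/def2-SVP in the gas phase, in free energy (low modes after Grimme, 1 atm), above the separated molecules. With the standard state changed, the harmonic treatment comes to a barrier of 38.2 kcal/mol at ωB97M-V/def2-TZVP//B3LYP-D3(BJ)/def2-SVP in the gas phase, in free energy (harmonic, 1 M), above the separated molecules. The low-mode treatment at that standard state stands at a barrier of 38.8 kcal/mol at ωB97M-V/def2-TZVP//B3LYP-D3(BJ)/def2-SVP in the gas phase, in free energy (low modes after Grimme, 1 M), above the separated molecules.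

Where does the count start? Counted from the complex of the two partners the barrier in electronic energy at B3LYP-D3(BJ)/def2-SVP in the gas phase is 2.6 kcal/mol higher than counted from the separated molecules. The depth of the complex is no sharp number here: in a double-zeta basis close partners borrow each other's basis functions, and that lowers both the complex and the transition state by a few kcal/mol against the separated molecules. Counting from the complex, the calculation arrives at a barrier of 26.4 kcal/mol at ωB97M-V/def2-TZVP//B3LYP-D3(BJ)/def2-SVP in the gas phase, in electronic energy, above the complex of the two partners. The same complex as zero in harmonic free energy leaves a barrier of 31.6 kcal/mol at ωB97M-V/def2-TZVP//B3LYP-D3(BJ)/def2-SVP in the gas phase, in free energy (harmonic, 1 atm), above the complex of the two partners.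

The path ends at a reaction energy of -23.9 kcal/mol at ωB97M-V/def2-TZVP//B3LYP-D3(BJ)/def2-SVP in the gas phase, in electronic energy, between the minima at the two ends of the path. It also carries a reaction energy of -22.2 kcal/mol at B3LYP-D3(BJ)/def2-SVP in the gas phase, in electronic energy, between the minima at the two ends of the path. The separated molecules show a reaction energy of -28.2 kcal/mol at ωB97M-V/def2-TZVP//B3LYP-D3(BJ)/def2-SVP in the gas phase, in electronic energy, between the separate, relaxed molecules of the two sides. The blind forecast of -17.0 kcal/mol for the reaction energy in electronic energy between the separate, relaxed molecules of the two sides at ωB97M-V/def2-TZVP//B3LYP-D3(BJ)/def2-SVP in the gas phase lies 11.2 kcal/mol over the calculated value.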